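`COC[C:2](COC)=[C:3]=O.[CH:5]#[CH:4]>>COC[C:2]1(COC)[C:3](=O)[CH:5]=[CH:4]1`

`O=[C:3]=[C:2](Br)Br.[CH:5]#[CH:4]>>O=[C:3]1[C:2](Br)(Br)[CH:4]=[CH:5]1`

Read from left to right, both reactions drawn here are of one class: each is a [2+2] cycloaddition of a ketene with an alkyne to a cyclobutenone.

In both the methoxymethyl member and the bromo member, the partner is acetylene, whose two carbons are C4 and C5, and the other molecule is a ketene: C2 is double-bonded to C3, and C3 is double-bonded to the oxygen. Two new bonds form, C2-C4 and C3-C5, and the drawing shows no bond breaking. C2-C3 drops to a single bond. C5-C4, a triple bond in acetylene, stands as a double bond in the product. The oxygen stays on C3 as a ketone carbonyl.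

The change between the members lies at C2. In the methoxymethyl member, C2 carries two methoxymethyl groups, each joined through its methylene carbon, with the ether oxygen on the next atom along. In the bromo member, C2 carries two bromine atoms, each joined directly. In each case the varied group sits right on C2, an atom that gains a new bond, and next to the ketene carbon C3.

Each product is a cyclobutenone, a four-membered carbon ring with a ketone and one double bond. In that ring, C3 is the carbonyl carbon, C4 and C5 are the alkene carbons, and C2 is the saturated carbon holding the two varied groups.

Two barriers that lie 1.0 kcal/mol or less apart count as too close to call; the two barriers have the same kind of zero: the separated molecules; both media use one set of geometries, optimised in the gas phase; the kind of energy and the level stay the same throughout: electronic energy, at B3LYP-D3(BJ)/def2-SVP.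

In the gas phase, the methoxymethyl member has a barrier of 27.9 kcal/mol and the bromo member one of 18.9 kcal/mol: the two lie 9.0 kcal/mol apart, and the bromo member has the lower barrier.

The methoxymethyl member comes to a barrier of 26.9 kcal/mol in a conductor-like polarizable continuum model of toluene, the bromo member to one of 17.2 kcal/mol: the bromo member has the lower barrier, by 9.7 kcal/mol.

The barriers move by -1.0 kcal/mol for the methoxymethyl member and by -1.7 kcal/mol for the bromo member between the gas phase and the conductor-like model of toluene: the gap (the bromo member's barrier less the methoxymethyl member's) goes from -9.0 kcal/mol to -9.7 kcal/mol and so moves by 0.7 kcal/mol.

Across 66 counted pairs of 59 reactions in this class, barriers move by 0.8 kcal/mol in the median, gaps by 0.3 kcal/mol, each taken without its sign; in eight of ten pairs the gap moves by 0.8 kcal/mol at most; 57 of the pairs have a gap that is called in the gas phase: in the conductor-like model of toluene the order is kept in 56 of these, turned round in none and too close to call in 1; the count takes in this pair too.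

As for a further pair of this class, the gap in the gas phase carries over to the conductor-like model of toluene as it is, within 0.8 kcal/mol in eight cases of ten; a single barrier is another matter: its median move, 0.8 kcal/mol, is at least twice the gap's, 0.3 kcal/mol; none of these numbers says how accurate the continuum model is.

The gap of this pair moves by 0.7 kcal/mol, which lies within the 0.8 kcal/mol that covers eight cases of ten; the pair's order holds: the bromo member has the lower barrier in the gas phase and in the conductor-like model of toluene.

How often such an estimate holds was counted on some computed cases of the class; for further cases it may hold less often.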